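A: The forecaster had the two drawn structures, the list of bonds that change, the level and the medium. It had no number of the calculation. The reactant is `[O:1]=[CH:5][CH2:3][N:6]1[CH2:8][CH2:4]1`, an aldehyde whose methylene carbon C3 hangs on the nitrogen of a three-membered ring. The product is `[O:1]([CH:5]=[CH2:3])[CH2:8][N:6]=[CH2:4]`.

B: Read the changes off for me.

A: O1-C8 forms. C8-C4, the carbon-carbon bond of the small ring, breaks. C3-N6, the bond from the side chain to nitrogen, breaks. N6-C4 rises to a double bond, C5-C3 rises to a double bond, and O1-C5 drops to a single bond. The reacting atoms O1, C5, C3, N6, C4 and C8 form a ring of six.

B: How did the forecaster get to a barrier from that?

A: The forecaster reasoned that opening the small ring should help. It thought that this help would be outweighed by the cost of cleaving an ordinary carbon-nitrogen single bond. The forecaster argued that moving a saturated carbon onto oxygen should be costly in itself. It reasoned that the aldehyde oxygen would be a poor nucleophile toward a carbon that has no leaving group. A barrier above that of common ring openings was what it expected.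

B: And where would the saddle point stand between the two sides?

A: The forecaster thought that the two new double bonds should keep the two sides close in energy, so it expected a transition state that leans to neither side. Both breaking bonds should be stretched but still present there, and the ring carbon-carbon bond was expected to be the longer of the two.

B: Then the geometry. What does the saddle point look like?

A: The calculation gives lengths of 2.01 Å for O1-C8 and 2.03 Å for C8-C4 and 1.90 Å for C3-N6 at the transition state. For reference, it gives a C8-C4 distance of 1.49 Å in the reactant as the data set optimised it and a C3-N6 distance of 1.46 Å.

B: Lengths are one measure. What about bond orders?

A: A word on terms: by bond order is meant the Wiberg bond order in the IAO basis, by charge the IAO charge, at B3LYP-D3(BJ)/def2-SVP on the data set's geometries. On how far each has come: O1-C8 has made 38% of its change in bond order at the transition state, and C8-C4 has made 59% of its change in bond order. For the bond to nitrogen, C3-N6 has made 47% of its change in bond order. As a mean, on average the three forming and breaking bonds stand at 48% of their change in bond order. The calculation also gives a synchronicity of 0.88 at the transition state.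

B: Does any charge build up on the migrating carbon?

A: The calculation gives a charge of -0.17 e on C8 in the reactant as the data set optimised it and a charge of -0.03 e on C8 at the transition state.

B: Now the energies. Under what convention?

A: For the energies, what follows is electronic energy with zero-point energy at B97-D3/def2-mSVP in the gas phase wherever nothing else is named, with each barrier counted from the reactant as the data set optimised it. The energies at B97-D3/def2-mSVP are those of the data set of Grambow, Pattanaik and Green; the set checked that the motion of the imaginary mode fits the bonds that change and reports no path followed down from the saddle point; bond orders, charges and any energy named at B3LYP-D3(BJ)/def2-SVP are ours, on the data set's geometries. The calculation gives a barrier of 59.4 kcal/mol in electronic energy with zero-point energy at B97-D3/def2-mSVP in the gas phase (above the reactant as the data set optimised it).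

B: And the balance between the two sides?

A: The calculation gives a reaction energy of -0.3 kcal/mol in electronic energy with zero-point energy at B97-D3/def2-mSVP in the gas phase (between the two sides as the data set optimised them). For the back reaction it gives a 59.7 kcal/mol reverse barrier in electronic energy with zero-point energy at B97-D3/def2-mSVP in the gas phase (above the product as the data set optimised it).

B: Then the verdicts, one at a time. The barrier?

A: On the height: the blind forecast of 58.0 kcal/mol for the barrier in electronic energy with zero-point energy at B97-D3/def2-mSVP in the gas phase (above the reactant as the data set optimised it) came out 1.4 kcal/mol too low, which counts as a hit.

B: The place of the saddle point?

A: On that, the blind forecast that the transition state would be central holds: the transition state is central.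

B: The ring bond?

A: For the carbon-carbon bond, the blind forecast of 2.15 Å for C8-C4 at the transition state came out 0.12 Å too long, which counts as a hit.

B: And the bond to nitrogen?

A: There, the forecast of 2.10 Å for C3-N6 came out 0.20 Å too long.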